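Which bonds have to be made and broken in the step `FC(F)(F)[C:4](C(F)(F)F)=[O+:1][O-:7].[OH2:3]>>FC(F)(F)[C:4](C(F)(F)F)([O:1][OH:7])[OH:3]`, and how is its reaction energy to be read? The bonds C4-O3 and O7-H3 have to be made, and the bond O3-H3 has to be broken. The step drawn here, read from left to right, is an addition of the O-H bond of a single water or alcohol molecule across a carbonyl oxide, computed in the gas phase. Two molecules stand on the left of the arrow. The first is the carbonyl oxide `[O-:7][O+:1]=[C:4](C(F)(F)F)C(F)(F)F`, a chain of three atoms, C4, O1 and O7, with a formal positive charge on O1 and a formal negative charge on O7. Two trifluoromethyl groups sit on C4. The second is the water molecule `[OH2:3]`, whose oxygen is O3 and whose reacting hydrogen is H3. One molecule stands on the right, the hydroxy hydroperoxide `[OH:7][O:1][C:4]([OH:3])(C(F)(F)F)C(F)(F)F`. The two atoms of the broken water bond end up on opposite ends of the chain: O3 on C4 and the former H3 on O7. C4-O1 drops to a single bond. C4 is drawn with three neighbours on the left and four on the right. O7 is drawn with one bond on the left and two on the right, and its formal negative charge is gone. O1 is drawn with three bonds counted by order on the left and two on the right, and its formal positive charge is gone. O3 keeps one hydrogen and is a hydroxyl oxygen on the right. The product carries no formal charge on any atom. A reaction energy here is the product side's energy less the reactant side's, taken between the separate, relaxed molecules of the two sides; the class is one in which two molecules become one; geometries, harmonic frequencies and energies are all computed at B3LYP-D3(BJ)/def2-SVP in the gas phase. This step's reaction energy: -60.9 kcal/mol in electronic energy, -56.8 kcal/mol with zero-point energy; the correction is +4.1 kcal/mol. Every vibration keeps some energy even at absolute zero, its zero-point energy; two molecules end as one, so free motion has turned into further vibrations, and the product side holds more zero-point energy. Taking every class together, over 22,029 computed steps in which two molecules become one, none larger than 28 non-hydrogen atoms, the median of the corrections is +4.5 kcal/mol and four in five fall between +3.4 kcal/mol and +5.6 kcal/mol; for a step whose class is not counted, that gives: electronic reaction energy plus 4.5 kcal/mol, margin 1.1 kcal/mol. That margin comes from the classes counted, most of them cycloadditions, and holds less often outside them. Set apart as this class, 95 counted steps show a median correction of +3.7 kcal/mol, with +2.9 kcal/mol to +4.9 kcal/mol for four in five; the step told here stands inside that range. To estimate the reaction energy with zero-point energy of a further step of this class, add 3.7 kcal/mol to its electronic reaction energy and allow 1.2 kcal/mol (how far that range reaches from its median); what the margin covers is the correction's spread, not the error of a reaction energy. Here the rule by the count of molecules yields -56.4 kcal/mol and the calculation -56.8 kcal/mol: a gap of 0.4 kcal/mol, inside that rule's margin of 1.1 kcal/mol. Worked with the class's median, -60.9 kcal/mol plus 3.7 kcal/mol comes to -57.2 kcal/mol, 0.4 kcal/mol from the computed -56.8 kcal/mol, inside the class's margin of 1.2 kcal/mol; the two estimates are equally close.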